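Let us put the step on the board: `c1ccccc1-c1c[n:4]c2cc(cc(c2n1)N)NC(=O)OC.C[CH2:7][Br:1]>>c1ccccc1-c1c[n+:4]([CH2:7]C)c2c(n1)c(cc(c2)NC(=O)OC)N.[Br-:1]`. We begin with the neighbours of the reacting atoms. N4 is a ring nitrogen, bonded to a ring carbon that bears hydrogen and to a ring-fusion carbon. The phenyl group stands on the ring carbon beyond the one that bears hydrogen, and the second ring nitrogen lies next to that phenyl-bearing carbon. The fused benzene ring bears an amino group and a carbamate group, neither of them on a carbon bonded to N4. C7 is a methylene carbon that bears a methyl group and Br1.

In kind, the step is a halide displacement at carbon by the ring nitrogen of a pyridine-type ring.

So N4-C7 forms and C7-Br1 breaks. In the product, N4 carries a formal positive charge and the bromide stands apart. How long are these two bonds at the transition state? Which partner gives electrons there?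

We set the pictures side by side. The bromoethane has C7-Br1 of length 1.96 Å at the reactant end. The saddle point shows 1.99 Å for N4-C7 and 2.55 Å for C7-Br1 in the transition state. The product has N4-C7 measuring 1.49 Å at the product end of the path.

For the bonding at the saddle point, GFN2-xTB provided both the charges and the Wiberg bond orders. The calculation assigns a bond order of 0.36 for N4-C7 at the saddle, alongside a bond order of 0.49 for C7-Br1.

Now the question of the electrons. Here the substrate has given up charge at the transition state, and the bromoethane has taken up charge at the transition state.

That leaves one question on the board: how large is the barrier?

Behind the energies and coordinates stands the neural network potential OrbMol v2.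

Values are gas-phase electronic energy, measured from the separated molecules, if nothing else is said.

For the step as drawn, we arrive at a 28.5 kcal/mol barrier. A single starting conformer stands behind the barrier. The potential approximates ωB97M-V/def2-TZVPD.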